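Two bonds have to be made in `[CH2:6]=[NH+:7][CH2-:3].CN(C)[CH:5]=[CH2:4]>>CN(C)[C@H:5]1[CH2:3][NH:7][CH2:6][CH2:4]1`: C6-C4 and C3-C5. Of the drawn double bonds, C6-N7 drops to a single bond and C4-C5 drops to a single bond. Nothing is drawn as breaking outright. What else can be read off the drawing? N7 links C3 and C6, C5 bears the dimethylamino group, and C4 is the methylene end of the alkene. The atoms C3, N7, C6, C4 and C5 make up the five-membered ring of the product.

As drawn, from left to right, this step is a 1,3-dipolar cycloaddition of an azomethine ylide to an alkene.

What has to be known before a barrier for this step means anything? Its level, for a start. The saddle point and the minima on both sides were optimised at B3LYP-D3(BJ)/def2-SVP in the gas phase, and every other level here is a single point on those geometries. At the saddle point the reacting atoms form a ring of five atoms, and the arrangement is exo. Two questions stay open. How high is the barrier, and how far does that number differ from level to level?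

A convention comes before any answer: energies are given in electronic energy at B3LYP-D3(BJ)/def2-SVP in the gas phase and a barrier is counted from the separated molecules, unless something else is named.

So, how high? The calculation gives a 3.6 kcal/mol barrier at B3LYP-D3(BJ)/def2-SVP in the gas phase, in electronic energy, above the separated molecules. A sceptic asks next what a single point on this saddle point and its minima returns. One such single point returns an 8.8 kcal/mol barrier at B3LYP/6-31G(d)//B3LYP-D3(BJ)/def2-SVP in the gas phase, in electronic energy, above the separated molecules. The other one returns a 2.0 kcal/mol barrier at B3LYP-D3(BJ)/6-31G(d)//B3LYP-D3(BJ)/def2-SVP in the gas phase, in electronic energy, above the separated molecules.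

What of the two sides of the step, apart from the saddle point? Here the calculation arrives at a reaction energy of -58.8 kcal/mol at B3LYP-D3(BJ)/def2-SVP in the gas phase, in electronic energy, between the separate, relaxed molecules of the two sides. The single point taken in the same order comes to a reaction energy of -58.0 kcal/mol at B3LYP/6-31G(d)//B3LYP-D3(BJ)/def2-SVP in the gas phase, in electronic energy, between the separate, relaxed molecules of the two sides. The remaining one comes to a reaction energy of -64.7 kcal/mol at B3LYP-D3(BJ)/6-31G(d)//B3LYP-D3(BJ)/def2-SVP in the gas phase, in electronic energy, between the separate, relaxed molecules of the two sides.

That leaves the size of each shift in the barrier, and which way it goes. From B3LYP-D3(BJ)/def2-SVP to B3LYP/6-31G(d)//B3LYP-D3(BJ)/def2-SVP the barrier, counted from the separated molecules, rises by 5.2 kcal/mol; both barriers are in electronic energy in the gas phase. For the remaining single point, from B3LYP-D3(BJ)/def2-SVP to B3LYP-D3(BJ)/6-31G(d)//B3LYP-D3(BJ)/def2-SVP the barrier, counted from the separated molecules, falls by 1.6 kcal/mol; both barriers are in electronic energy in the gas phase.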